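`O=c1o[cH:1][c:5](C(F)(F)F)[cH:2][cH:9]1.CS[C:6]#[CH:3]>>CS[C:6]1=[CH:3][C@H:9]2C(=O)O[C@@H:1]1[C:5](C(F)(F)F)=[CH:2]2`

`O=c1o[cH:1][c:5](C(F)(F)F)[cH:2][cH:9]1.O=[N+]([O-])c1ccc([C:6]#[CH:3])cc1>>O=C1O[C@H:1]2[C:5](C(F)(F)F)=[CH:2][C@@H:9]1[CH:3]=[C:6]2c1ccc([N+](=O)[O-])cc1`

As drawn, from left to right, either reaction is a Diels-Alder reaction of a 2-pyrone with an alkyne.

The pyrone is the same in both reactions. It is a six-membered ring with one oxygen in the ring and a carbonyl group beside that oxygen. Going round from the ring oxygen come C1, C5, C2 and C9, and C9 closes back onto the carbonyl carbon. C5 carries a trifluoromethyl group, while C1, C2 and C9 each carry a hydrogen. The partner in both is a terminal alkyne, with a hydrogen on C3. Two bonds form, C9-C3 and C1-C6, and no bond breaks. C9-C2 and C5-C1 drop to single bonds, and C2-C5 rises to a double bond. C3-C6, a triple bond in the alkyne, is a double bond in the product. The one group that is changed sits on C6, an atom that gains a bond. In the methylthio member, C6 holds a sulfur atom that bears a methyl group. In the 4-nitrophenyl member, C6 holds a benzene ring with a nitro group para to that link. Each product is a bridged lactone with C1 and C9 as bridgeheads, joined by three two-atom bridges: C5 and C2, C6 and C3, and the ring oxygen with the carbonyl carbon.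

The geometries come from B3LYP-D3(BJ)/def2-SVP for both levels; for either member a barrier is the height above the separated molecules; no lower barrier is named where the two lie within 1.0 kcal/mol; every barrier below is an electronic energy in the gas phase.

At B3LYP-D3(BJ)/def2-SVP the calculation gives 15.8 kcal/mol for the methylthio member and 17.2 kcal/mol for the 4-nitrophenyl member; between the two lies a gap of 1.4 kcal/mol, the methylthio member being the lower.

At ωB97M-V/def2-TZVP the barrier is 20.3 kcal/mol for the methylthio member and 22.6 kcal/mol for the 4-nitrophenyl member, a gap of 2.3 kcal/mol with the methylthio member as the lower.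

Set against B3LYP-D3(BJ)/def2-SVP, ωB97M-V/def2-TZVP moves the methylthio member's barrier by +4.5 kcal/mol and the 4-nitrophenyl member's by +5.4 kcal/mol; the gap between the two, counted as the 4-nitrophenyl member's barrier less the methylthio member's, changes from +1.4 kcal/mol to +2.3 kcal/mol, by 0.9 kcal/mol.

Taking the counted pairs of the class together, 533 pairs of 315 reactions, 4.6 kcal/mol is the median size of a barrier's move and 0.6 kcal/mol that of a gap's; eight of ten gaps move by 1.4 kcal/mol or less; counted over the 344 pairs whose gap is called at B3LYP-D3(BJ)/def2-SVP: the same order at ωB97M-V/def2-TZVP in 251, the other order in 14, too close to call in 79; this pair is among those counted.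

Turning to a further pair of the class, carry the gap over from B3LYP-D3(BJ)/def2-SVP to ωB97M-V/def2-TZVP unchanged and allow 1.4 kcal/mol, which covers eight cases of ten; the barriers themselves move at least twice as far: 4.6 kcal/mol in the median against 0.6 kcal/mol; these numbers leave aside how near either level comes to the truth.

For this pair the gap's move is 0.9 kcal/mol: within the 1.4 kcal/mol that covers eight cases of ten; the pair's order holds: the methylthio member has the lower barrier at B3LYP-D3(BJ)/def2-SVP and at ωB97M-V/def2-TZVP.

How often such an estimate holds was counted on some computed cases of the class; for further cases it may hold less often.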